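The reaction `C/[N+:3]([CH2-:2])=[CH:1]/C#N.NC(=O)[CH:9]=[CH2:5]>>C[N:3]1[CH2:2][C@@H:9](C(N)=O)[CH2:5][C@@H:1]1C#N` carries its groups on or beside the reacting atoms: a methyl group on N3, a cyano group on C1 and a primary amide group on C9. One partner is an azomethine ylide. N3 stands between C1 and C2 and bears the formal positive charge. C2 is a methylene end with the formal negative charge, while C1 holds one hydrogen and the cyano group and is drawn with a double bond to N3. The ylide thus presents two carbon ends, C1 and C2, with N3 between them.

The other partner is acrylamide. C5 is its terminal methylene carbon, and C9 is the inner alkene carbon, bonded to the carbonyl carbon of the amide group. The drawn double bond of this partner is C5-C9.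

Two new bonds must join the partners, and the labels say which ends meet. C1-C5 forms, so the carbon with the cyano group meets the terminal methylene carbon. C2-C9 forms, so the methylene end of the ylide meets the carbon with the amide group. C5-C9 and C1-N3 each drop to a single bond. The new ring runs from N3 to C2, C9, C5 and C1, then back to N3, so C5 stands between the two ring carbons that bear the groups.

The product is a pyrrolidine, a saturated five-membered ring with one nitrogen. It bears no formal charges, the methyl group remains on the ring nitrogen, and the two ring carbons with substituents are drawn as stereocentres. In the product, C2 and C5 are ring methylene carbons, while C1 and C9 each hold one hydrogen. The cyano and amide groups pass into the product unchanged as drawn. The saddle point of this step has the endo shape, with the amide carbonyl group s-cis to the reacting C5-C9 double bond.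

Each number in a solvent rests on single points at the gas-phase geometries, in electronic energy at B3LYP-D3(BJ)/def2-SVP, and is set against the gas phase; the barrier is counted from the complex of the two partners; up to 0.5 kcal/mol counts as about the same. The calculation gives a barrier of 3.5 kcal/mol in the gas phase. With the conductor-like model, acetonitrile raises the barrier by 0.8 kcal/mol; toluene raises it by 0.4 kcal/mol: the second counts as about the same as in the gas phase. With SMD, acetonitrile raises the barrier by 1.0 kcal/mol; toluene raises it by 0.6 kcal/mol. The conductor-like model and SMD lie within 0.5 kcal/mol of each other in the barrier, for each solvent. The charges are IAO charges. The labelled atoms are C1, C2 and N3 of the ylide and C5 and C9 of acrylamide; C1-C5 and C2-C9 form between them, and C5-C9 and C1-N3 each drop to a single bond. At the transition state the labelled atoms bear 0.12 e less charge, signs aside, than at the reactant end of the path. Take 100 steps computed alike whose labelled atoms bear over 0.10 e less charge, signs aside, at the transition state: acetonitrile in the conductor-like model lowers the barrier in 31 of them, leaves it about the same in 36 and raises it in 33; this step is among the 33 with the higher barrier; in SMD acetonitrile raises this step's barrier.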